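Start with the drawn reactant, `O=C(C(F)(F)F)/[CH:8]=[CH:2]\[O:4][CH2:9][CH:6]=[CH2:7]`. An ether oxygen, O4, links a vinyl unit, C8 and C2, to an allyl unit, C9, C6 and C7. The trifluoroacetyl group sits on C8, the carbon that has to make the new carbon-carbon bond, and C2 carries only a hydrogen beside O4. To reach `O=C(C(F)(F)F)[C@@H:8]([CH2:7][CH:6]=[CH2:9])[CH:2]=[O:4]`, C8-C7 forms and O4-C9 breaks. C2-O4 rises to a double bond, the aldehyde, and C9-C6 rises to a double bond, while C8-C2 drops to a single bond and C6-C7 drops to a single bond. The reacting atoms form a ring of six atoms at the saddle point, here in the boat shape, with the trifluoroacetyl carbonyl group s-cis to the reacting double bond beside it.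

From the structures alone, the forecaster reasoned that the trifluoroacetyl group would pull electron density toward itself and should ease the passage compared with a plain allyl vinyl ether. The forecaster argued that a boat should cost extra over a chair, so the climb was expected to sit above the chair value. For the reaction energy, the forecaster thought that conjugation between the ether oxygen and the ketone would steady the reactant and would be given up in the product. It reasoned that trading the carbon-oxygen single bond for a carbonyl should still leave the step favourable.

Now to the energies, where the level is ωB97M-V/def2-TZVP//B3LYP-D3(BJ)/def2-SVP in the gas phase and the energies are given in electronic energy, unless something else is named; a barrier is counted from the reactant at its lowest located minimum. For this boat saddle point the calculation finds a 33.4 kcal/mol barrier in electronic energy above the reactant at its lowest located minimum at ωB97M-V/def2-TZVP//B3LYP-D3(BJ)/def2-SVP in the gas phase. On the height of the climb, the blind forecast of 29.0 kcal/mol for the barrier in electronic energy above the reactant at its lowest located minimum at ωB97M-V/def2-TZVP//B3LYP-D3(BJ)/def2-SVP in the gas phase came out 4.4 kcal/mol too low. The blind forecast of -14.0 kcal/mol for the reaction energy in electronic energy between the separate, relaxed molecules of the two sides at ωB97M-V/def2-TZVP//B3LYP-D3(BJ)/def2-SVP in the gas phase came out 0.8 kcal/mol too low, which counts as a hit.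

That same saddle point can be quoted in other kinds of energy. With the vibrations of the resting molecule counted in, going from electronic energy to electronic energy with zero-point energy at B3LYP-D3(BJ)/def2-SVP in the gas phase lowers the barrier, counted from the reactant at its lowest located minimum, by 2.0 kcal/mol. The enthalpy of activation is the heat content of the saddle point minus that of the reactant, thermal energy included. Here going from electronic energy to enthalpy at B3LYP-D3(BJ)/def2-SVP in the gas phase lowers the barrier, counted from the reactant at its lowest located minimum, by 2.2 kcal/mol. Next, going from electronic energy to free energy (harmonic, 1 atm) at B3LYP-D3(BJ)/def2-SVP in the gas phase moves the barrier, counted from the reactant at its lowest located minimum, by 0.9 kcal/mol, which counts as about the same. Treating the soft vibrations the other way, one arrives at a 32.0 kcal/mol barrier in free energy (low modes after Grimme, 1 atm) above the reactant at its lowest located minimum at ωB97M-V/def2-TZVP//B3LYP-D3(BJ)/def2-SVP in the gas phase. With the other standard state the same treatment yields a 32.0 kcal/mol barrier in free energy (low modes after Grimme, 1 M) above the reactant at its lowest located minimum at ωB97M-V/def2-TZVP//B3LYP-D3(BJ)/def2-SVP in the gas phase.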